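`C[Si](C)(C)[N:8]=[N+:9]=[N-:3].C/[CH:7]=[CH:4]/C=O>>C[Si](C)(C)[N:8]1[N:9]=[N:3][C@H:4](C=O)[C@H:7]1C`

`C[Si](C)(C)[N:8]=[N+:9]=[N-:3].C/[CH:7]=[CH:4]/C>>C[Si](C)(C)[N:8]1[N:9]=[N:3][C@H:4](C)[C@H:7]1C`

The two reactions drawn here belong to one class: read from left to right, each is a 1,3-dipolar cycloaddition of an azide to an alkene.

One group differs between the two: C4 carries a formyl group in the formyl member and a methyl group in the methyl member. The rest of the two drawings is the same. The azide is trimethylsilyl azide in both members: a silicon atom with three methyl groups, bonded to N8 of the chain of N8, N9 and N3. N9 carries the positive formal charge and N3 the negative one. The alkene has its double bond between C7 and C4, and C7 bears a methyl group in both members. In the formyl member the carbonyl carbon is attached directly to C4, and the carbon-oxygen double bond stays as drawn. In the methyl member the alkene has a methyl group at each end. Two new bonds form, N8-C7 and N3-C4. C7-C4 drops to a single bond, and N8-N9 drops to a single bond. No bond breaks in the drawing. The varied group therefore sits on an atom that gains a bond. Each product is a five-membered ring of N8, N9, N3, C4 and C7, drawn with a double bond between N9 and N3. The trimethylsilyl group stays on N8.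

One set of geometries, from the gas phase, serves both media; the kind of energy and the level stay the same throughout: electronic energy, at B3LYP-D3(BJ)/def2-SVP; a gap is called only where it is larger than 1.0 kcal/mol; either member's barrier starts from the separated molecules.

The formyl member comes to a barrier of 12.7 kcal/mol in the gas phase, the methyl member to one of 17.8 kcal/mol: the two lie 5.1 kcal/mol apart, and the formyl member has the lower barrier.

In a conductor-like polarizable continuum model of acetonitrile the calculation gives 15.2 kcal/mol for the formyl member and 19.0 kcal/mol for the methyl member; the formyl member's is the lower by 3.8 kcal/mol.

Between the gas phase and the conductor-like model of acetonitrile the two barriers move by +2.5 kcal/mol (the formyl member) and +1.2 kcal/mol (the methyl member); taken as the methyl member's barrier less the formyl member's, the gap is +5.1 kcal/mol in the gas phase and +3.8 kcal/mol in the conductor-like model of acetonitrile, a move of 1.3 kcal/mol.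

For the 490 pairs counted in this class, which 505 reactions make up, by size, the median move is 1.4 kcal/mol for a barrier and 0.5 kcal/mol for a gap, and eight gaps of ten move by 1.1 kcal/mol or less; among the 278 pairs with a called gap in the gas phase the order is the same in the conductor-like model of acetonitrile for 228, the other way round for none and too close to call for 50; this pair is among those counted.

Turning to a further pair of the class, the gap in the gas phase carries over to the conductor-like model of acetonitrile as it is, within 1.1 kcal/mol in eight cases of ten; a single barrier is another matter: its median move, 1.4 kcal/mol, is at least twice the gap's, 0.5 kcal/mol; how true the continuum model is lies outside these numbers.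

This pair's gap moves by 1.3 kcal/mol, beyond the 1.1 kcal/mol that eight of ten keep; the pair's order holds: the formyl member has the lower barrier in the gas phase and in the conductor-like model of acetonitrile.

How often such an estimate holds was counted on some computed cases of the class; for further cases it may hold less often.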